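`COc1cccc([C:5]#[N+:9][O-:2])c1.C[C:8]#[CH:6]>>COc1cccc(-[c:5]2[n:9][o:2][cH:6][c:8]2C)c1`

`O=[N+]([O-])c1cccc([C:5]#[N+:9][O-:2])c1.C[C:8]#[CH:6]>>C[c:8]1[c:5](-c2cccc([N+](=O)[O-])c2)[n:9][o:2][cH:6]1`

The two reactions shown share their class: either one, taken from left to right as drawn, is a 1,3-dipolar cycloaddition of a nitrile oxide to an alkyne.

Same in both: the alkyne partner, three carbons, with C6 as the terminal carbon carrying hydrogen and C8 carrying the methyl group; and the reacting unit of the other partner, the chain C5, N9, O2, with a triple bond C5-N9, a positive formal charge on N9 and a negative one on O2. For the 3-methoxyphenyl member and the 3-nitrophenyl member, the left-hand side is two molecules, an aryl nitrile oxide and that alkyne. The right-hand side is one molecule with a five-membered ring, atoms in the order C5, N9, O2, C6, C8. Its methyl group is on C8, its aryl group on C5, its hydrogen on C6. The right-hand side has two bonds that the left-hand side lacks: C5-C8 and O2-C6, which close the ring. No connection between atoms is gone. What is gone is the two triple bonds: C5-N9 and C8-C6 are ring bonds on the right-hand side. The formal charges on N9 and O2 are gone as well. The one changed group is the aryl group on C5: 3-methoxyphenyl in one member, 3-nitrophenyl in the other. On each side it stands directly on C5, an atom whose bonds change. The methoxy or nitro substituent that tells the two apart is further off, on the phenyl ring, with one ring carbon between its own carbon and the ring carbon bonded to C5.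

Which member has the lower, that is the more negative, reaction energy is said only for differences above 1.0 kcal/mol; what is compared throughout is the reaction energy at B3LYP-D3(BJ)/def2-SVP in the gas phase; a reaction energy is, for both members, the difference between the separate, relaxed molecules of the two sides, left-hand side subtracted from right-hand side; the four numbers rest on the structures optimised at B3LYP-D3(BJ)/def2-SVP, on which the harmonic frequencies are computed at the same level; the conditions behind a free energy are an ideal gas at 1 atm for each molecule, and 298.15 K; two molecules end as one in both reactions: translation and rotation are given up for vibration, a loss of entropy that the free energy counts and the electronic energy does not.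

Taken in electronic energy, the reaction energy is -78.1 kcal/mol in the 3-methoxyphenyl member's case and -80.1 kcal/mol in the 3-nitrophenyl member's; the difference comes to 2.0 kcal/mol, and the lower value belongs to the 3-nitrophenyl member.

For the reaction energy in free energy the calculation returns -60.3 kcal/mol for the 3-methoxyphenyl member and -62.3 kcal/mol for the 3-nitrophenyl member, so that the 3-nitrophenyl member lies 2.0 kcal/mol lower.

Run the 3-nitrophenyl member's reaction forwards and the 3-methoxyphenyl member's backwards, on paper: the energy of that exchange is the 3-nitrophenyl member's reaction energy less the 3-methoxyphenyl member's.

The 3-methoxyphenyl member's reaction energy shifts by +17.8 kcal/mol between electronic energy and free energy; the 3-nitrophenyl member's shifts by +17.8 kcal/mol: the difference stays at -2.0 kcal/mol, the same to the tenth.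

From 172 reactions of this class 245 pairs were formed and counted: the median sizes are 17.8 kcal/mol for the shift of a reaction energy and 0.7 kcal/mol for the change of a difference; in eight pairs out of ten the change stays at 1.3 kcal/mol or less; 156 pairs can be ranked in electronic energy, and in free energy the ranking is unchanged in 143, reversed in none and lost, as too close, in 13; this pair is one of the pairs counted for the class.

For a pair of the class that was not counted, take the difference as it stands in electronic energy and use that value in free energy: eight pairs out of ten stay within 1.3 kcal/mol; of the 156 ranked pairs the ranking survives in 143; single reaction energies are shifted at least twice as much, 17.8 kcal/mol against 0.7 kcal/mol in the median; whether the harmonic treatment is right in itself, these counts do not say.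

The rule holds exactly here: the difference is the same to the tenth at both settings; in electronic energy as in free energy, the lower reaction energy belongs to the 3-nitrophenyl member.

How often such an estimate holds was counted on some computed cases of the class; for further cases it may hold less often.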